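`CC(C)[C:3]1([C:8](=O)[N:7]=[N+:5]=[N-:4])CC1`

The bonds at stake are C3-N7, C3-C8 and N7-N5, all three in this reaction: `CC(C)[C:3]1([C:8](=O)[N:7]=[N+:5]=[N-:4])CC1>>CC(C)[C:3]1([N:7]=[C:8]=O)CC1.[N:5]#[N:4]`. The step drawn here, read from left to right, is a Curtius rearrangement.

C3-N7 forms. C3-C8 breaks. N7-N5 breaks.

The reactant is an acyl azide. Its carbonyl carbon C8 carries a double-bonded oxygen and is joined by single bonds to the ring carbon C3 and to N7. N7 starts the azide chain: it is double-bonded to N5, which bears the formal positive charge, and N5 is double-bonded to the end atom N4, which bears the formal negative charge. The two charges cancel, and the molecule is neutral overall. C3 is a quaternary carbon of a three-membered ring: it is bonded to the two ring methylene groups, to an isopropyl group and to C8, and it has no hydrogen. The isopropyl group and the two ring methylene groups stay as drawn on both sides of the arrow, and none of their bonds is among those that change.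

The step carries C3, with its ring and its isopropyl group attached, from C8 across to N7. N5 and N4 leave as dinitrogen, and N5-N4, drawn double in the reactant, is a triple bond in that small molecule. The other product is an isocyanate: C8-N7 rises to a double bond, C3 now bears N7, and C8 bears N7 and its oxygen.

The geometries come from B3LYP-D3(BJ)/def2-SVP; the barriers, electronic energies in the gas phase, count from the reactant at its lowest located minimum. This step's barrier is 38.7 kcal/mol at B3LYP-D3(BJ)/def2-SVP and 30.5 kcal/mol at ωB97M-V/def2-TZVP: it moves by -8.2 kcal/mol. Eight of ten of the 203 steps of its class computed alike show a move between -9.1 kcal/mol and -7.2 kcal/mol, with a median of -8.0 kcal/mol: this step lies inside that span. The barrier at B3LYP-D3(BJ)/def2-SVP with the class's median added came within 1.1 kcal/mol of the barrier at ωB97M-V/def2-TZVP in eight of ten or more of these steps: allow for as much on a next step of the class. For this step too the sum came within the allowance: 30.7 kcal/mol, 0.2 kcal/mol from its barrier at ωB97M-V/def2-TZVP.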